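Notes to self, groups first. In `C/[CH:2]=[CH:1]/[CH:3]=[CH2:6].COC[C:4](C)=[S:7]>>COC[C@@:4]1(C)[C@@H:2](C)[CH:1]=[CH:3][CH2:6][S:7]1`, C2 at one end of the diene carries a methyl group, and C6 at the other end is a plain methylene end. On the other partner, the thiocarbonyl carbon C4 carries a methyl group and a methoxymethyl group, whose ether oxygen stands one carbon away from C4. S7 carries nothing beyond its double bond to C4. The step drawn here, read from left to right, is a hetero-Diels-Alder reaction of a diene with a thiocarbonyl compound. The diene `[CH2:6]=[CH:3]/[CH:1]=[CH:2]/C` is an open chain, with double bonds at C2-C1 and C3-C6 and the single bond C1-C3 between them. Two bonds form: C2-C4 joins the methyl-bearing diene end to the thiocarbonyl carbon, and C6-S7 joins the methylene end to sulfur. C2-C1 drops to a single bond, and so do C3-C6 and C4-S7, while C1-C3 rises to a double bond. New in `COC[C@:4]1(C)[S:7][CH2:6][CH:3]=[CH:1][C@@H:2]1C` is a six-membered ring with one sulfur in it: C4 now bears its methyl group, its methoxymethyl group, S7 and C2, and C2 bears its methyl group, one hydrogen, C1 and C4. The geometries come from B3LYP-D3(BJ)/def2-SVP; the barriers, electronic energies in the gas phase, count from the separated molecules. The barrier of this step: 6.5 kcal/mol at B3LYP-D3(BJ)/def2-SVP; 13.6 kcal/mol at ωB97M-V/def2-TZVP; the move, +7.1 kcal/mol. The moves of 148 steps computed alike in its class have the median +6.1 kcal/mol; the middle eight tenths reach from +3.9 kcal/mol to +7.2 kcal/mol: this step lies inside that span. For a next step of this class computed alike, add the class's median to its barrier at B3LYP-D3(BJ)/def2-SVP and allow 2.2 kcal/mol either way for the barrier at ωB97M-V/def2-TZVP: for eight of ten or more of the counted steps the allowance was enough. With no median added, this step's two barriers, 6.5 kcal/mol and 13.6 kcal/mol, are 7.1 kcal/mol apart; the sum with the median is 12.6 kcal/mol, 1.0 kcal/mol the distance left: within the allowance. This step does not belong to the 148 steps counted.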